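In the nitrone `[O-:1][N+:9]1=[CH:4]CCC1`, the oxygen O1 sits on the ring nitrogen N9, and N9 is double-bonded to the ring carbon C4. The alkene `C/[CH:5]=[CH:3]/OC` of the methoxy member has a methoxy group on C3 and a methyl group on C5, while the alkene `C/C=C/C` of the methyl member has a methyl group on each of these two carbons. The methoxy member is drawn as `C1C[N+:9]([O-:1])=[CH:4]C1.CO/[CH:3]=[CH:5]/C>>CO[C@H:3]1[O:1][N:9]2CCC[C@@H:4]2[C@@H:5]1C`, where C4-C5 and O1-C3 are the new bonds. The one change is the group on C3, an atom that gains a bond. The nitrone and the methyl group on C5 are common to both members.

From the structures alone, a methoxy group on C3 would be expected to raise the filled frontier orbital of the alkene and to concentrate its coefficient on C5. The forecaster reasoned that this coefficient would pair well with the large coefficient on C4 in the empty orbital of the nitrone. Two methyl groups should give only a mild and evenly spread activation. The forecaster argued that the two oxygens gathering on C3 would add a lone-pair stabilization in the transition state. The forecaster expected the methoxy member to have the lower barrier, and it guessed the size of the gap as well.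

The level is ωB97M-V/def2-TZVP//B3LYP-D3(BJ)/def2-SVP in the gas phase, the energies are given in electronic energy and a barrier is counted from the separated molecules, unless something else is named. The blind forecast that the methoxy member would have the lower barrier holds: the barrier in electronic energy above the separated molecules at ωB97M-V/def2-TZVP//B3LYP-D3(BJ)/def2-SVP in the gas phase for the methoxy member, 12.5 kcal/mol, is lower than that for the methyl member, 14.5 kcal/mol. The blind forecast of 2.0 kcal/mol for the gap by which the methoxy member would lie below the other, both barriers taken in electronic energy above the separated molecules at ωB97M-V/def2-TZVP//B3LYP-D3(BJ)/def2-SVP in the gas phase, came out exactly right, which counts as a hit. Taken from one member to the other, the barrier in electronic energy above the separated molecules at ωB97M-V/def2-TZVP//B3LYP-D3(BJ)/def2-SVP in the gas phase of the methoxy member lies 2.0 kcal/mol below that of the methyl member. Beside this stands a second comparison, where the barrier in electronic energy above the separated molecules at B3LYP-D3(BJ)/def2-SVP in the gas phase for the methoxy member, 7.8 kcal/mol, is lower than that for the methyl member, 9.4 kcal/mol.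

The varied group stands on C3. The bond to ask about next is O1-C3, where the nitrone oxygen meets that carbon. In the optimised structures, O1-C3 at the transition state of the methoxy member, 2.13 Å, is longer than that bond at the transition state of the methyl member, 2.06 Å. The other new bond joins the nitrone carbon to C5, and for it C4-C5 at the transition state of the methoxy member, 2.11 Å, is shorter than that bond at the transition state of the methyl member, 2.17 Å. At the transition state of the methyl member, C4-C5 and O1-C3 are about equally far along. How far the bonds have come needs a measure, and here bond orders are Wiberg bond orders in the IAO basis, at B3LYP-D3(BJ)/def2-SVP. The mean share of their change in bond order that the two forming bonds have made at the transition state of the methyl member, 40%, and that at the transition state of the methoxy member, 39%, are about the same. The two forming bonds can also be compared for evenness, and the synchronicity at the transition state of the methoxy member, 0.85, is smaller than that at the transition state of the methyl member, 0.96. Along the path, the transition state of the methyl member is central, and the transition state of the methoxy member is early. The step ends in the closed ring, and there the reaction energy in electronic energy between the separate, relaxed molecules of the two sides at ωB97M-V/def2-TZVP//B3LYP-D3(BJ)/def2-SVP in the gas phase for the methoxy member, -36.3 kcal/mol, is lower than that for the methyl member, -33.0 kcal/mol.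

Does the O1-C3 distance at the transition state go along with the barrier here?

In this pair the lower barrier in electronic energy above the separated molecules at ωB97M-V/def2-TZVP//B3LYP-D3(BJ)/def2-SVP in the gas phase goes with the longer O1-C3 distance at the transition state.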